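Question: how high is the barrier of `F/[CH:4]=[CH:1]/[CH:2]=[CH2:9].Fc1ccc(C[CH:6]=[O:3])cc1>>Fc1ccc(C[C@H:6]2[CH2:9][CH:2]=[CH:1][C@@H:4](F)[O:3]2)cc1`, and how many numbers can go by that name?

C9-C6 and C4-O3 have to be made: these are the two new bonds, and each joins an end of the diene to an end of the carbon-oxygen double bond of the aldehyde. C6-O3 drops to a single bond, as do C9-C2 and C1-C4, and C2-C1 rises to a double bond. Fluorine stays on C4 and the fluorophenylmethyl group stays on C6, so both substituents end up on the new ring, with O3 between C4 and C6. As drawn, from left to right, this step is a hetero-Diels-Alder reaction of a diene with a heterodienophile. At the transition state the reacting atoms form a ring of six atoms, and the calculation has it endo.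

Two things are open. How high does the saddle point stand above the two molecules? And when the geometries stay the same and only the energy method changes, does that height change, and by how much?

An answer needs a fixed convention: unless the sentence names something else, read every energy as electronic energy at ωB97M-V/def2-TZVP on geometries from B3LYP-D3(BJ)/def2-SVP in the gas phase and every barrier as measured from the separated molecules. On that footing the step has a barrier of 20.4 kcal/mol above the separated molecules, in electronic energy at ωB97M-V/def2-TZVP//B3LYP-D3(BJ)/def2-SVP in the gas phase.

The second question keeps the structures, saddle point and minima alike, and recomputes only their energies. On the geometries optimised at B3LYP-D3(BJ)/def2-SVP, the saddle point's and those of the minima on both sides, the barrier in electronic energy above the separated molecules in the gas phase comes to 13.9 kcal/mol at B3LYP-D3(BJ)/def2-SVP, 20.2 kcal/mol at ωB97X-D/6-311+G(d,p), 16.9 kcal/mol at ωB97X-D/def2-SVP, 21.7 kcal/mol at ωB97X-D/def2-TZVP and 20.4 kcal/mol at ωB97M-V/def2-TZVP. Each of these numbers can also be quoted as a shift from the level that produced the geometries. Set against B3LYP-D3(BJ)/def2-SVP, ωB97X-D/def2-SVP//B3LYP-D3(BJ)/def2-SVP raises the barrier, counted from the separated molecules, by 3.0 kcal/mol; both barriers are in electronic energy in the gas phase. In the same way, set against B3LYP-D3(BJ)/def2-SVP, ωB97X-D/6-311+G(d,p)//B3LYP-D3(BJ)/def2-SVP raises the barrier, counted from the separated molecules, by 6.3 kcal/mol; both barriers are in electronic energy in the gas phase. Likewise, set against B3LYP-D3(BJ)/def2-SVP, ωB97X-D/def2-TZVP//B3LYP-D3(BJ)/def2-SVP raises the barrier, counted from the separated molecules, by 7.8 kcal/mol; both barriers are in electronic energy in the gas phase.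

What remains is where the step leads. The path ends at `Fc1ccc(C[C@H:6]2[CH2:9][CH:2]=[CH:1][C@@H:4](F)[O:3]2)cc1`, a ring of O3, C6, C9, C2, C1 and C4 with its double bond at C2-C1. The path has a reaction energy that comes to -27.1 kcal/mol between the minima at the two ends of the path, in electronic energy at B3LYP-D3(BJ)/def2-SVP in the gas phase. The same path has a reaction energy that comes to -29.3 kcal/mol between the minima at the two ends of the path, in electronic energy at ωB97M-V/def2-TZVP//B3LYP-D3(BJ)/def2-SVP in the gas phase.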